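How high is the barrier for this turn? I start from the drawing.

`c1(-c2ccccc2)n([c:6]([NH:2][C:3]([c:7]2ccc(c[cH:4]2)C(=O)c2ccccc2)=[O:1])c(C#N)c1-c1ccccc1)Cc1ccccc1`

I see a pyrrole ring with a cyano group, two phenyl groups and a benzyl group on its ring nitrogen. Its carbon C6 bonds to N2. N2 holds H2 and C3. C3 holds O1 and C7, and C7 sits in a benzene ring with a benzoyl group opposite. The moving part is C3-N2. The motion is a turn around the bond from carbon to nitrogen in an N-aryl amide. Every bond stays, and only the shape changes. A neural network potential named OrbMol v2 gave geometries and energies.

The forecaster saw a note on the starting form, the drawing and the kind of step, and no number. It read the start as the less usual form of a secondary amide, with H2 beside O1, and took this as the shorter climb from the higher basin. It began from the barrier of a plain secondary amide, then let the aryl group on nitrogen compete for the lone pair, though it judged the pyrrole twisted by its cyano and benzyl neighbours, which limited that competition. It held that the benzoyl group made C3 more electron-hungry and strengthened the donation from nitrogen, and that crowding offset part of any gain from face-to-face contact between the rings. Weighing the higher start and the aryl substitution against these effects, it committed to a figure for the barrier. At the saddle it pictured the lone pair leaving the carbonyl and N2 turning pyramidal, with C3-N2 stretching toward a single-bond value. It set its figure for that axis from the electron-poor acyl carbon and the pyramid at N2.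

Now I turn to the calculation. In the starting form H2 stands on the side of O1, and in the final form C6 does. Barriers start from the starting form, as gas-phase electronic energy, where nothing else is named. I read a barrier of 13.9 kcal/mol in electronic energy. The path began from a single starting conformer. For the barrier in electronic energy the guess stood at 13.0 kcal/mol, 0.9 kcal/mol too low. The climb also carries a barrier of 13.6 kcal/mol in free energy (298 K, one atmosphere, low modes after Grimme). The end lies at 0.3 kcal/mol in electronic energy against the start, which counts as level, and in free energy at 298 K, end minus start is -0.1 kcal/mol.

Now I follow the atoms. In the starting form the torsion angle O1-C3-N2-H2 is about 0°, at the top of the barrier 68°, in the final form about 175°. The torsion angle O1-C3-N2-C6 passes from about -155° in the starting form to -59° at the top of the barrier and to about -5° in the final form. At the top of the barrier both groups on N2 lean toward O1, one on each face of the carbonyl plane. C3-N2 measures 1.46 Å at the top of the barrier, against 1.39 Å in the starting form and 1.37 Å in the final form. For the axis at the transition state the forecast came to 1.44 Å, 0.02 Å too short. The total of the bond angles around N2 reads about 335° at the top of the barrier, against 354° in the starting form and 360° in the final form. C3-O1 passes from 1.21 Å in the starting form to 1.20 Å at the top of the barrier and to 1.22 Å in the final form. A turn about C3-C7 comes with the motion, and the twist about C3-C7 (zero when flat) moves from about 50° through about 0° at the top of the barrier to about 30°. OrbMol v2 was fitted to ωB97M-V with def2-TZVPD. My last note is about the search. Only one of the two ways over the top was calculated.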